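A: How high is the barrier of this step, and what does "the barrier" mean when several numbers exist for it?

B: Look first at the groups on the reacting atoms in `C=C/[CH:8]=[N+:6](/C)[O-:1].CC(=O)OC[C:5]#[C:9]C>>C=C[C@@H:8]1[N:6](C)[O:1][C:9](C)=[C:5]1COC(C)=O`. In the left partner, C8 carries a vinyl group and is double-bonded to N6, which holds a methyl group and O1. In the right partner, C5 carries the acetoxymethyl group and C9 a methyl group. C8-C5 and O1-C9 are the new bonds, and the drawn product has a five-membered ring.

The step drawn here, read from left to right, is a 1,3-dipolar cycloaddition of a nitrone to an alkyne.

The forecaster reasoned that the ester group would act only inductively from one carbon away. It thought the frontier-orbital gap would not be especially small. It argued that the substituents on both alkyne carbons would hinder the forming bonds. It judged that the vinyl group would stabilise the nitrone and make its delocalisation costly to give up. The forecaster expected a barrier somewhat above that of a simple nitrone with a terminal alkyne. For the overall change, the forecaster reasoned that trading two pi bonds for two sigma bonds should release plenty of energy. It expected the weak nitrogen-oxygen bond in the ring to give some of that back.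

Now for the calculation. Energies are given in electronic energy at ωB97M-V/def2-TZVP//B3LYP-D3(BJ)/def2-SVP in the gas phase and a barrier is counted from the separated molecules, unless something else is named. The bare electronic energy gives an 11.8 kcal/mol barrier above the separated molecules, in electronic energy at ωB97M-V/def2-TZVP//B3LYP-D3(BJ)/def2-SVP in the gas phase. The blind forecast of 17.0 kcal/mol for the barrier in electronic energy above the separated molecules at ωB97M-V/def2-TZVP//B3LYP-D3(BJ)/def2-SVP in the gas phase came out 5.2 kcal/mol too high.

Now we add the vibrations, one term at a time. Zero-point energy comes in with a 13.2 kcal/mol barrier above the separated molecules, in electronic energy with zero-point energy at ωB97M-V/def2-TZVP//B3LYP-D3(BJ)/def2-SVP in the gas phase. Enthalpy stands at a 12.4 kcal/mol barrier above the separated molecules, in enthalpy at ωB97M-V/def2-TZVP//B3LYP-D3(BJ)/def2-SVP in the gas phase. Free energy opens with a 27.8 kcal/mol barrier above the separated molecules, in free energy (harmonic, 1 atm) at ωB97M-V/def2-TZVP//B3LYP-D3(BJ)/def2-SVP in the gas phase.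

The treatment of low modes after Grimme places each vibration's entropy between that of a harmonic oscillator and that of a free rotor, closer to the rotor the softer the vibration, while zero-point energy and enthalpy stay harmonic. With this treatment the calculation has a 27.7 kcal/mol barrier above the separated molecules, in free energy (low modes after Grimme, 1 atm) at ωB97M-V/def2-TZVP//B3LYP-D3(BJ)/def2-SVP in the gas phase. The standard state is the remaining choice, with a 25.9 kcal/mol barrier above the separated molecules, in free energy (harmonic, 1 M) at ωB97M-V/def2-TZVP//B3LYP-D3(BJ)/def2-SVP in the gas phase and a 25.8 kcal/mol barrier above the separated molecules, in free energy (low modes after Grimme, 1 M) at ωB97M-V/def2-TZVP//B3LYP-D3(BJ)/def2-SVP in the gas phase.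

Next, keep the geometries and vary the method. Level after level on the same structures (the saddle point and the minima on both sides, from B3LYP-D3(BJ)/def2-SVP), the barrier in electronic energy above the separated molecules in the gas phase reads 7.1 kcal/mol at B3LYP-D3(BJ)/def2-SVP, 6.5 kcal/mol at B3LYP-D3(BJ)/6-31G(d), 11.4 kcal/mol at PBE0-D3(BJ)/def2-TZVP, 15.3 kcal/mol at ωB97X-D/def2-TZVP and 11.8 kcal/mol at ωB97M-V/def2-TZVP. Taken one at a time, with B3LYP-D3(BJ)/def2-SVP as the reference, B3LYP-D3(BJ)/6-31G(d)//B3LYP-D3(BJ)/def2-SVP moves the barrier, counted from the separated molecules, by no more than 0.6 kcal/mol, in electronic energy in the gas phase: the two values count as about the same. Next, with B3LYP-D3(BJ)/def2-SVP as the reference, PBE0-D3(BJ)/def2-TZVP//B3LYP-D3(BJ)/def2-SVP gives a barrier, counted from the separated molecules, that is 4.3 kcal/mol higher, in electronic energy in the gas phase. Likewise, with B3LYP-D3(BJ)/def2-SVP as the reference, ωB97X-D/def2-TZVP//B3LYP-D3(BJ)/def2-SVP gives a barrier, counted from the separated molecules, that is 8.2 kcal/mol higher, in electronic energy in the gas phase.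

That leaves the place where the step leads. The path ends with a reaction energy of -40.5 kcal/mol between the minima at the two ends of the path, in electronic energy at ωB97M-V/def2-TZVP//B3LYP-D3(BJ)/def2-SVP in the gas phase. The same path shows a reaction energy of -33.9 kcal/mol between the minima at the two ends of the path, in electronic energy at B3LYP-D3(BJ)/def2-SVP in the gas phase. The two sides show a reaction energy of -50.1 kcal/mol between the separate, relaxed molecules of the two sides, in electronic energy at ωB97M-V/def2-TZVP//B3LYP-D3(BJ)/def2-SVP in the gas phase. The blind forecast of -35.0 kcal/mol for the reaction energy in electronic energy between the separate, relaxed molecules of the two sides at ωB97M-V/def2-TZVP//B3LYP-D3(BJ)/def2-SVP in the gas phase came out 15.1 kcal/mol too high.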